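The forecaster thought of a ring of atoms on first seeing the structures. The step as drawn is `CS[C:8](=[S:7])[O:5][CH2:2][CH2:1]c1ccc(C(C)=O)cc1>>CS[C:8]([SH:7])=[O:5].CC(=O)c1ccc([CH:1]=[CH2:2])cc1`. As drawn, from left to right, this step is a Chugaev elimination.

Read the left side from the aromatic end. A benzene ring carries an acetyl group and, para to it, a two-carbon chain. C1 is the benzylic carbon and bears H1, C2 is the methylene carbon beside it, and C2 is joined to O5. O5 is joined to C8, which also holds a methylthio group and a double bond to S7. The right side has two molecules. One is the aryl alkene, with C1 and C2 as its alkene carbons. The other holds C8 with the methylthio group, a double bond to O5, and S7 carrying the former H1. So H1-S7 forms, H1-C1 breaks and C2-O5 breaks. C1-C2 rises to a double bond, O5-C8 rises to a double bond and C8-S7 drops to a single bond. Neither side carries a formal charge. Counting round from H1 through C1, C2, O5, C8 and S7 and back to H1 gives a ring of six atoms.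

The forecaster pictured one concerted passage through that ring, with no intermediate on the way. It reasoned that S7 should be the base that takes H1. The forecaster argued that a thiocarbonyl sulfur should be larger, softer and more willing to take a hydrogen than a carbonyl oxygen would be. It reasoned that the new alkene would conjugate with the aryl ring, and that the acetyl-bearing ring would help to carry the negative character developing at C1. The positive character at C2 was thought to stay small. The forecaster concluded that the barrier should come out somewhat below that of a simple alkyl analogue lacking the aryl ring. The forecaster judged that a cyclic passage of this kind should be fairly synchronous, with H1-C1 and C2-O5 both clearly stretched at the top. It concluded that the transition state would sit near the middle of the path, since conjugation with the aryl ring would help it along.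

Now the calculation. The saddle point carries a single imaginary frequency of 743i cm-1. Of the stretching of the three forming and breaking bonds in the imaginary mode, H1-S7 makes up 49%. Of the stretching of the three forming and breaking bonds in the imaginary mode, H1-C1 makes up 45%. Of the stretching of the three forming and breaking bonds in the imaginary mode, C2-O5 makes up 7%. Along the path the bonds change in one stage.

How high is the pass? Unless the sentence names something else, read every energy as electronic energy at PBE0-D3(BJ)/def2-SVP on geometries from B3LYP-D3(BJ)/def2-SVP in the gas phase and every barrier as measured from the minimum at the reactant end of the path. In the calculation, on the geometries optimised at B3LYP-D3(BJ)/def2-SVP, the saddle point's and those of the minima on both sides, the barrier in electronic energy above the minimum at the reactant end of the path in the gas phase comes to 37.5 kcal/mol at B3LYP-D3(BJ)/def2-SVP, 45.0 kcal/mol at M06-2X/def2-TZVP, 38.8 kcal/mol at PBE0-D3(BJ)/def2-TZVP, 41.4 kcal/mol at ωB97X-D/6-311+G(d,p) and 39.8 kcal/mol at PBE0-D3(BJ)/def2-SVP. The blind forecast of 34.0 kcal/mol for the barrier in electronic energy above the minimum at the reactant end of the path at PBE0-D3(BJ)/def2-SVP//B3LYP-D3(BJ)/def2-SVP in the gas phase was 5.8 kcal/mol too low. For the step as a whole, the two ends of the path are separated by an 8.6 kcal/mol reaction energy at PBE0-D3(BJ)/def2-SVP//B3LYP-D3(BJ)/def2-SVP in the gas phase, in electronic energy, between the minima at the two ends of the path.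

Next, the geometry of the ring. The bond that H1 leaves shows an H1-C1 distance of 1.10 Å at the reactant end of the path and an H1-C1 distance of 1.28 Å at the transition state. The forecast of 1.36 Å for H1-C1 was 0.08 Å too long, which counts as a hit. The bond that joins the chain to the oxygen shows a C2-O5 distance of 1.44 Å at the reactant end of the path and a C2-O5 distance of 1.99 Å at the transition state. The forecast of 1.95 Å for C2-O5 was 0.04 Å too short, which counts as a hit. On the sulfur side, the optimised structures have an H1-S7 distance of 1.76 Å and an H1-S7 distance of 1.35 Å at the product end of the path.

Bond orders give a second view of the same ring. Bond orders are Wiberg bond orders in the IAO basis and charges are IAO charges, at B3LYP-D3(BJ)/def2-SVP. The saddle point has a bond order of 0.53 for H1-C1 at the transition state, a bond order of 0.37 for C2-O5 and a bond order of 0.36 for H1-S7. Around the rest of the ring it has a bond order of 1.31 for C1-C2, a bond order of 1.48 for O5-C8 and a bond order of 1.30 for C8-S7. The bond order of H1-C1 at the transition state, 0.53, is larger than that of C2-O5, 0.37.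

How far has each bond come? H1-S7 has covered 38% of the way to its product bond order at the transition state. H1-C1 has covered 43% of the way to its product bond order. C2-O5 has covered 59% of the way to its product bond order. C2-O5 is further along than H1-C1 at the transition state. The structure has a synchronicity of 0.87 at the transition state. On average the three forming and breaking bonds stand at 47% of their change in bond order at the transition state. The blind forecast that the transition state would be central holds: this is a central transition state.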